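What the forecaster could see was the drawing: the reactant, the product, the bonds that change, the level and the medium. What it could not see was any number of the calculation. The reaction as drawn is `C/[N:6]=[CH:5]/[CH:3]=[CH:4]\[O:7][C:9](=O)C1CCC1>>C[N:6](/[CH:5]=[CH:3]\[CH:4]=[O:7])[C:9](=O)C1CCC1`. The step drawn here, read from left to right, is a 1,5-shift of an acyl group from oxygen to nitrogen.

The structures can be read as follows. In the reactant the acyl group sits on O7, and its carbon C9 carries a carbonyl oxygen and a cyclobutane ring. A chain of atoms runs from O7 through C4, C3 and C5 to N6, and N6 bears a methyl group. On the way to the product N6-C9 forms and O7-C9 breaks. Along the chain C4-O7 rises to a double bond and C5-C3 rises to a double bond. N6-C5 drops to a single bond and C3-C4 drops to a single bond. The methyl group stays on N6, and the cyclobutane ring stays on C9.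

From these structures the forecaster reasoned toward three things. The forecaster judged N6 a decent nucleophile and C9 only moderately electrophilic. It reasoned that this pairing should fix the height of the barrier. The forecaster pictured the two partial bonds to C9 side by side in a nearly symmetric ring. It expected N6-C9 to be a little longer than O7-C9 at the transition state. The forecaster argued that the step should run downhill. It concluded that such a step should have a central transition state.

The calculation takes up the energy of the path next. Energies are given in electronic energy at B3LYP-D3(BJ)/def2-TZVP//B3LYP-D3(BJ)/def2-SVP in the gas phase, unless something else is named, and a barrier is counted from the minimum at the reactant end of the path. For the whole step the computed result is a reaction energy of -5.5 kcal/mol in electronic energy between the minima at the two ends of the path at B3LYP-D3(BJ)/def2-TZVP//B3LYP-D3(BJ)/def2-SVP in the gas phase. The climb between the two ends has been evaluated with several functionals and basis sets. With the saddle point and the minima on both sides kept as optimised at B3LYP-D3(BJ)/def2-SVP, the barrier in electronic energy above the minimum at the reactant end of the path in the gas phase comes to 7.2 kcal/mol at B3LYP-D3(BJ)/def2-SVP, 9.3 kcal/mol at M06-2X/6-311+G(d,p), 10.0 kcal/mol at M06-2X/6-31G(d), 8.0 kcal/mol at ωB97X-D/def2-SVP and 8.4 kcal/mol at B3LYP-D3(BJ)/def2-TZVP. The blind forecast of 24.0 kcal/mol for the barrier in electronic energy above the minimum at the reactant end of the path at B3LYP-D3(BJ)/def2-TZVP//B3LYP-D3(BJ)/def2-SVP in the gas phase was 15.6 kcal/mol too high.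

The geometry of the saddle point comes next, beginning with the bond that breaks. The reactant has an O7-C9 distance of 1.38 Å at the reactant end of the path, and the optimised saddle point has an O7-C9 distance of 1.56 Å at the transition state. The forecast of 1.85 Å for O7-C9 was 0.29 Å too long. The bond that forms ends the path with an N6-C9 distance of 1.42 Å at the product end of the path, and the saddle point holds an N6-C9 distance of 1.87 Å at the transition state. The forecast of 1.95 Å for N6-C9 was 0.08 Å too long, which counts as a hit. The saddle point has a single imaginary frequency of 308i cm-1. In that motion, N6-C9 makes up 79% of the stretching of the two forming and breaking bonds in the imaginary mode, and O7-C9 makes up 21% of the stretching of the two forming and breaking bonds in the imaginary mode.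

How far has the shift come at this point on the path? By bond order is meant the Wiberg bond order in the IAO basis, by charge the IAO charge, at B3LYP-D3(BJ)/def2-SVP. The two bonds at C9 stand at a bond order of 0.45 for N6-C9 at the transition state and a bond order of 0.68 for O7-C9. Two links of the chain show a bond order of 1.66 for N6-C5 and a bond order of 1.56 for C3-C4. The other two links of the chain show a bond order of 1.22 for C5-C3 and a bond order of 1.26 for C4-O7.

The charges on the three atoms of the exchange can be read in pairs. The attacking nitrogen has -0.27 e on N6 at the reactant end of the path and -0.18 e on N6 at the transition state. The departing oxygen has -0.32 e on O7 at the reactant end of the path and -0.35 e on O7 at the transition state. The acyl carbon has 0.53 e on C9 at the reactant end of the path and 0.50 e on C9 at the transition state.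

The progress of each bond can be stated directly. N6-C9 stands at 42% of its change in bond order, and O7-C9 stands at 32% of its change in bond order. Across the pair, the two forming and breaking bonds have made 37% of their change in bond order on average, with a synchronicity of 0.86 at the transition state. The blind forecast that the transition state would be central does not hold: this is an early transition state.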